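Student: In this step, `C[N+:3](=[CH2:2])[C-:1](C#N)[C:6](C1CCC1)=[O:5]>>C[N:3]1[CH2:2][O:5][C:6](C2CCC2)=[C:1]1C#N`, which bonds change, and how far is its reaction energy corrected?

Tutor: Start with the groups on the atoms that react. The reactant, `[CH2:2]=[N+:3](C)[C-:1](C#N)[C:6](=[O:5])C1CCC1`, has a methyl group on N3, and N3 carries the positive formal charge. The neighbouring C1 carries the negative formal charge and bears the cyano group. C2 is a methylene end, joined to N3 by a double bond. Beside C1 stands C6, a carbonyl carbon that bears a cyclobutyl group and is double-bonded to the oxygen O5.

As drawn, from left to right, this step is a ring closure of an acyl azomethine ylide to a 4-oxazoline.

The product is `C[N:3]1[CH2:2][O:5][C:6](C2CCC2)=[C:1]1C#N`, and both sides hold the same atoms, so the two structures are isomers. Its five-membered ring runs through N3, C2, O5, C6 and C1. The one new bond is C2-O5, between the methylene end and the carbonyl oxygen, and it closes the ring. No bond between two atoms is gone as drawn; the other changes are changes of bond order. N3-C2 drops to a single bond, and C6-O5 drops to a single bond. C1-C6 rises to a double bond. The product carries neither of the two formal charges of the reactant.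

Both reaction energies are taken between the reactant and the product, each at its lowest located minimum, the reactant side's energy being taken off the product side's; throughout this class one molecule becomes another; a single level serves throughout, B3LYP-D3(BJ)/def2-SVP in the gas phase, for geometries and harmonic frequencies too. This step's reaction energy: -2.7 kcal/mol in electronic energy, -1.7 kcal/mol with zero-point energy; the correction is +1.0 kcal/mol. Zero-point energy is what vibrations hold even at absolute zero, and the correction is its change from the reactant side to the product side; the number of molecules stays the same, so no free motion is traded for vibration: the correction comes from vibrations that have grown stiffer or softer. Over 17,607 computed steps of every class in which one molecule becomes another (up to 26 non-hydrogen atoms), the corrections centre on a median of 0.0 kcal/mol, with four in five between -0.9 kcal/mol and +1.9 kcal/mol; for any such step of a class not counted here the rule by the count of molecules lets the electronic reaction energy stand as the estimate; margin 1.9 kcal/mol. Among 55 counted steps of this class the median correction is +1.1 kcal/mol; +0.9 kcal/mol to +1.3 kcal/mol holds four in five; the step told here stands inside that range. The class's own rule puts the reaction energy with zero-point energy of a further step of the class at its electronic reaction energy plus 1.1 kcal/mol, margin 0.2 kcal/mol (how far that range reaches from its median: at least four in five of the counted steps stay within that margin); the two margins come from how far the corrections scatter; the error of the level itself is in neither. On this step the rule by the count of molecules adds nothing: -2.7 kcal/mol against -1.7 kcal/mol computed, 1.0 kcal/mol apart, inside the count's margin of 1.9 kcal/mol. By the class's rule the estimate is -2.7 kcal/mol plus 1.1 kcal/mol, or -1.6 kcal/mol: a gap of 0.1 kcal/mol to the computed -1.7 kcal/mol, inside that rule's margin of 0.2 kcal/mol; the nearer estimate is the class's.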